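What is the barrier of this step, and how does its number move with the kind of energy quoted? The ring of atoms in which the bonds change can be read off the reaction as drawn, `F/[CH:2]=[CH:7]/[CH:6]=[CH2:5].FC(F)[CH:1]=[O:3]>>FC(F)[C@H:1]1[C@H:2](F)[CH:7]=[CH:6][CH2:5][O:3]1`: C2, C7, C6, C5, O3 and C1, six atoms. The diene `[CH2:5]=[CH:6]/[CH:7]=[CH:2]/F` carries fluorine on C2, and the aldehyde `[O:3]=[CH:1]C(F)F` carries the difluoromethyl group on C1. The step drawn here, read from left to right, is a hetero-Diels-Alder reaction of a diene with a heterodienophile. C2-C1 and C5-O3 are the new bonds. C1-O3 drops to a single bond, C2-C7 and C6-C5 each drop to a single bond, and C7-C6 rises to a double bond. The transition state of this path is exo, with the difluoromethyl group as the reference group.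

How high does this saddle point stand, and what becomes of that height as one kind of energy gives way to the next? One convention comes ahead of any number: unless something else is named, an energy here is an electronic energy at ωB97M-V/def2-TZVP on geometries from B3LYP-D3(BJ)/def2-SVP in the gas phase and a barrier is counted from the separated molecules. The calculation assigns the step a barrier that comes to 22.7 kcal/mol above the separated molecules, in electronic energy at ωB97M-V/def2-TZVP//B3LYP-D3(BJ)/def2-SVP in the gas phase.

Zero-point energy is the next term to bring in, and with it the step shows a barrier that comes to 24.8 kcal/mol above the separated molecules, in electronic energy with zero-point energy at ωB97M-V/def2-TZVP//B3LYP-D3(BJ)/def2-SVP in the gas phase. Read as a shift, going from electronic energy to electronic energy with zero-point energy at B3LYP-D3(BJ)/def2-SVP in the gas phase raises the barrier, counted from the separated molecules, by 2.1 kcal/mol. Enthalpy comes next, with a barrier that comes to 23.6 kcal/mol above the separated molecules, in enthalpy at ωB97M-V/def2-TZVP//B3LYP-D3(BJ)/def2-SVP in the gas phase. As a shift, going from electronic energy to enthalpy at B3LYP-D3(BJ)/def2-SVP in the gas phase moves the barrier, counted from the separated molecules, by 0.9 kcal/mol: the two values count as about the same. Free energy then brings a barrier that comes to 38.6 kcal/mol above the separated molecules, in free energy (harmonic, 1 atm) at ωB97M-V/def2-TZVP//B3LYP-D3(BJ)/def2-SVP in the gas phase. Its shift is stated in the same way: going from electronic energy to free energy (harmonic, 1 atm) at B3LYP-D3(BJ)/def2-SVP in the gas phase raises the barrier, counted from the separated molecules, by 15.9 kcal/mol.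

Two settings remain inside free energy: the treatment of low modes and the standard state. The treatment of low modes gives the step a barrier that comes to 38.8 kcal/mol above the separated molecules, in free energy (low modes after Grimme, 1 atm) at ωB97M-V/def2-TZVP//B3LYP-D3(BJ)/def2-SVP in the gas phase. The standard state of a dissolved species is the reference concentration, unit molarity, at which its free energy is quoted. The harmonic treatment on that reference yields a barrier that comes to 36.7 kcal/mol above the separated molecules, in free energy (harmonic, 1 M) at ωB97M-V/def2-TZVP//B3LYP-D3(BJ)/def2-SVP in the gas phase. The treatment of low modes on the same reference yields a barrier that comes to 36.9 kcal/mol above the separated molecules, in free energy (low modes after Grimme, 1 M) at ωB97M-V/def2-TZVP//B3LYP-D3(BJ)/def2-SVP in the gas phase.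

Where does the step lead? The product `FC(F)[C@@H:1]1[O:3][CH2:5][CH:6]=[CH:7][C@H:2]1F` carries a six-membered ring with one oxygen in it, with fluorine on C2 and the difluoromethyl group on C1. The path has a reaction energy of -28.7 kcal/mol between the minima at the two ends of the path, in electronic energy at B3LYP-D3(BJ)/def2-SVP in the gas phase. The step has a reaction energy of -31.9 kcal/mol between the minima at the two ends of the path, in electronic energy at ωB97M-V/def2-TZVP//B3LYP-D3(BJ)/def2-SVP in the gas phase.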